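`C=[C:7](C)[O:6][NH:3]CC`

The bond N3-C7 forms and the bond C7-O6 breaks in `C=[C:7](C)[O:6][NH:3]CC>>C=[C:7](C)[N@@H+:3](CC)[O-:6]`. What changes in this step is this: a carbon-nitrogen bond forms and a carbon-oxygen bond breaks; the class of this step holds steps that start from one molecule, taken from two public data sets and computed anew, that share one pattern of such changes with it. The sorting looks at the changing bonds and at which of them share an atom, at nothing beyond in the molecule; the members hold up to 10 non-hydrogen atoms.

The reactant is one neutral, open-chain molecule built around the sequence C7, O6, N3, and no atom in it bears a formal charge. C7 is an alkene carbon: its double bond runs to a terminal methylene group, it carries a methyl group, and its remaining neighbour is O6. It has no hydrogen. O6 has two neighbours, C7 and N3. N3 has three neighbours: O6, one hydrogen and an ethyl group. The two changing bonds share the atom C7, and O6 stands between the two ends of the new bond in the reactant. In the product, the new bond gives N3 a fourth neighbour, C7, and N3 now bears a formal positive charge. O6 now has N3 as its one neighbour and bears a formal negative charge, on the atom adjacent to the positive centre. N3 carries four different substituents and is drawn as a stereocentre of one configuration.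

Gas phase, electronic energies, barriers from the minimum at the reactant end of the path; the geometries come from B3LYP-D3(BJ)/def2-SVP. At B3LYP/def2-SVP this step's barrier is 56.1 kcal/mol, at B3LYP-D3(BJ)/def2-SVP 54.9 kcal/mol: a move by -1.2 kcal/mol. That move has a median of -0.8 kcal/mol in its class (120 steps computed alike) and runs from -1.8 kcal/mol to -0.2 kcal/mol in eight of ten: this step lies inside that span. A median move of -0.8 kcal/mol is less than the scatter around it: the allowance counts for more than the median; what carries over to a next step computed alike is the barrier at B3LYP/def2-SVP plus the class's median, with an allowance of 1.0 kcal/mol, as an estimate of the barrier at B3LYP-D3(BJ)/def2-SVP: of the steps counted, eight of ten or more bear that out. Taken as it is, this step's barrier at B3LYP/def2-SVP misses the one at B3LYP-D3(BJ)/def2-SVP by 1.2 kcal/mol; once the median is added the distance is 0.4 kcal/mol (the sum: 55.3 kcal/mol): within the allowance. This step is one of the 120 steps counted.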